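What happens in `C/[C:2](N)=[N:7]\[C:4](N)=[C:5](/C)N>>C[C:2]1(N)[N:7]=[C:4](N)[C:5]1(C)N`?

The forecaster thought of a four-electron ring closure. It pictured the chain from C2 through N7 and C4 to C5 closing on itself until its two end carbons join, which would leave a four-membered ring with one double bond between N7 and C4. C2 and C5 each carry a methyl and an amino group, and C4 carries an amino group. The new bond is C2-C5, and a ring of four atoms closes.

How high should that closure climb? The forecaster reasoned that the closing direction would be strongly uphill. It expected the closure to pay for a four-membered ring and to lose conjugation. It expected the amino groups on C2, C4 and C5 to stabilize the open chain, so that closure would give up that delocalization and deepen the reactant well. The forecaster argued that the two joining carbons would become adjacent quaternary centres, and that the groups on them would have to pass each other during the twist. The forecaster concluded that the substituents would make the barrier worse than in the parent closure.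

Where on the path should the saddle point lie? The forecaster reasoned that a markedly less stable product would draw the transition state toward itself. It expected a late transition state, with the ring nearly closed and C2-C5 well inside the usual separation for closures of this kind.

Now the calculation. Unless something else is named, an energy here is an electronic energy at ωB97M-V/def2-TZVP on geometries from B3LYP-D3(BJ)/def2-SVP in the gas phase, and a barrier is counted from the minimum at the reactant end of the path.

What does the closure cost? Closing the ring comes with a 7.1 kcal/mol reaction energy in electronic energy between the minima at the two ends of the path at ωB97M-V/def2-TZVP//B3LYP-D3(BJ)/def2-SVP in the gas phase. As for the route, the path runs in one stage. The climb comes out as a barrier of 30.9 kcal/mol in electronic energy above the minimum at the reactant end of the path at ωB97M-V/def2-TZVP//B3LYP-D3(BJ)/def2-SVP in the gas phase. The blind forecast of 39.0 kcal/mol for the barrier in electronic energy above the minimum at the reactant end of the path at ωB97M-V/def2-TZVP//B3LYP-D3(BJ)/def2-SVP in the gas phase was 8.1 kcal/mol too high.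

How long is the forming bond at the top of that climb? The computed path ends with C2-C5 measuring 1.62 Å at the product end of the path. Its saddle point has C2-C5 measuring 2.19 Å at the transition state. The forecast of 2.05 Å for C2-C5 was 0.14 Å too short, which counts as a hit.

What do the end carbons carry, and how far have the bonds come? The bond orders are of Wiberg's kind, in the IAO basis and the charges are IAO charges, at B3LYP-D3(BJ)/def2-SVP. The calculation assigns a charge of -0.04 e on C5 at the reactant end of the path, then a charge of -0.04 e on C5 at the transition state. For the other end carbon it assigns a charge of 0.28 e on C2 at the reactant end of the path, then a charge of 0.24 e on C2 at the transition state. The bond being made stands at C2-C5 with a bond order of 0.39, and C2-C5 has made 43% of its change in bond order. Along the chain come C4-C5 with a bond order of 1.17, C4-N7 with a bond order of 1.46 and C2-N7 with a bond order of 1.20. The blind forecast that the transition state would be late does not hold: the saddle point is central.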